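`C[C:2](C)=[N:9]/[CH:5]=[C:7](\C)N`

Two methyl groups sit on C2, and a methyl group and an amino group sit on C7 in this reaction: `C[C:2](C)=[N:9]/[CH:5]=[C:7](\C)N>>C[C:2]1(C)[N:9]=[CH:5][C:7]1(C)N`. A carbon-carbon bond forms, a carbon-nitrogen single bond becomes a double bond, a carbon-carbon double bond becomes a single bond and a carbon-nitrogen double bond becomes a single bond: this pattern the step shares with the other members of its class, steps that start from one molecule, all from a public data set, all recomputed alike. In the steps of one class the same bonds change and the same ones share an atom; the members have at most 10 non-hydrogen atoms. The reactant is an open chain of four atoms, C2, N9, C5 and C7, with a double bond at each end and the single bond C5-N9 in the middle. C5 bears one hydrogen, and N9 bears only its two chain neighbours. The chain ends C2 and C7 are the atoms that meet, and C7-C2 forms. C2-N9 drops to a single bond, C7-C5 drops to a single bond, and C5-N9 rises to a double bond. At the saddle point the reacting atoms form a ring of four atoms. The product is a four-membered ring closed by the new carbon-carbon bond. C2 and C7 are now saturated carbons, each with four non-hydrogen neighbours: the two methyl groups, N9 and C7 on C2, and the methyl group, the amino group, C5 and C2 on C7. C5, with its one hydrogen, now has its double bond to N9. Barriers from the minimum at the reactant end of the path, in electronic energy, in the gas phase, on geometries optimised at B3LYP-D3(BJ)/def2-SVP. Between B3LYP-D3(BJ)/def2-SVP and ωB97M-V/def2-TZVP this step's barrier moves by -0.4 kcal/mol: from 40.0 kcal/mol to 39.6 kcal/mol. In its class, 289 steps computed alike, the same change comes to -0.8 kcal/mol in the median and to between -3.4 kcal/mol and +0.7 kcal/mol in eight of ten: this step lies inside that span. Here the allowance outweighs the class's median move, -0.8 kcal/mol; take the barrier at B3LYP-D3(BJ)/def2-SVP of a next step computed alike and add the median of its class; the barrier at ωB97M-V/def2-TZVP should lie within 2.6 kcal/mol of that: eight of ten or more of the counted steps lay inside. This step's own barriers, 40.0 kcal/mol at B3LYP-D3(BJ)/def2-SVP and 39.6 kcal/mol at ωB97M-V/def2-TZVP, differ by 0.4 kcal/mol; adding the median gives 39.2 kcal/mol and leaves 0.4 kcal/mol: within the allowance. This step belongs to the 289 steps counted.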